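Look at what sits on and next to the reacting atoms in `COC(=O)c1ccc([C:8](=[O:1])/[CH:4]=[C:7](/C)[O:3][CH:5]=O)cc1>>COC(=O)c1ccc(/[C:8]([O:1][CH:5]=O)=[CH:4]/[C:7](C)=[O:3])cc1`. On the left, C8 is a ketone carbon. It carries the double-bonded O1, and it is joined to an aryl ring whose para position bears a methyl ester group. C8 is also joined to C4, a carbon with one hydrogen, and C4 is double-bonded to C7. C7 carries a methyl group and O3. O3 is joined to C5, the carbon of a formyl group, which has one hydrogen and its own double-bonded oxygen. That oxygen has no label, and it stays on C5 from left to right.

Count along the chain from O1 to O3 and you pass five atoms: O1, C8, C4, C7 and O3. An oxygen stands at each end, and the formyl group sits on the O3 end.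

On the right, the formyl group stands on the O1 end. O1-C5 is the new bond, and O3-C5 breaks. The rest of the chain has to change its bonds to match. O3 is now a ketone oxygen, so C7-O3 rises to a double bond and C4-C7 drops to a single bond. O1 now has two single bonds, so O1-C8 drops to a single bond and C8-C4 rises to a double bond. The aryl ring, the ester group and the methyl group on C7 are drawn unchanged on both sides. The ketone on the left stands next to the aryl ring, and the ketone on the right stands next to the methyl group.

So one formyl group passes from one oxygen to the other along the chain. How high is the barrier to that transfer?

No structure was relaxed in a solvent: each number there rests on single points at the gas-phase geometries and is set against the gas phase; energies are electronic, at B3LYP-D3(BJ)/def2-SVP, the barrier counted from the minimum at the reactant end of the path; 0.5 kcal/mol or less counts as about the same.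

The calculation finds for this formyl transfer a barrier of 10.3 kcal/mol in the gas phase.

In the conductor-like model acetonitrile leaves the barrier unchanged to the tenth of a kcal/mol and toluene leaves it unchanged to the tenth of a kcal/mol: both count as about the same as in the gas phase.

In SMD acetonitrile lowers the barrier by 0.3 kcal/mol and toluene lowers it by 0.4 kcal/mol: both count as about the same as in the gas phase.

For each solvent the two continuum models, the conductor-like one and SMD, give barriers within 0.5 kcal/mol of each other.

The charges are IAO charges.

The labelled atoms are the two chain oxygens O1 and O3, the formyl carbon C5 and the chain carbons C8, C4 and C7; at them O1-C5 forms, O3-C5 breaks, C8-C4 and C7-O3 rise to double bonds, and O1-C8 and C4-C7 drop to single bonds.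

The labelled atoms bear about as much charge, whatever its sign, at the transition state as at the reactant end of the path.

In every 100 steps computed alike whose labelled atoms bear about as much charge, signs aside, at the transition state, acetonitrile in the conductor-like model lowers the barrier in 46, raises it in 18 and leaves it about the same in 36: this step belongs to the 36 with about the same barrier; in SMD acetonitrile leaves this step's barrier about the same.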